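`CC(C)[C:3](C)=[C:8]=O.FC(F)(F)[CH:9]=[O:2]`

Two bonds have to form in this step, C3-C9 and C8-O2. C3-C8 drops to a single bond, and C9-O2 drops to a single bond. The partners are `C[C:3](=[C:8]=O)C(C)C` and `[O:2]=[CH:9]C(F)(F)F`. In the product `CC(C)[C@:3]1(C)[C:8](=O)[O:2][C@@H:9]1C(F)(F)F` a four-membered ring with one oxygen in it has closed; C9 bears the trifluoromethyl group, and C3 bears a methyl and an isopropyl group.

Where does the saddle point of this step come from? It was optimised at B3LYP-D3(BJ)/def2-SVP, and so were the minima on both sides. B3LYP-D3(BJ)/def2-TZVP and M06-2X/6-31G(d) enter as single points on those geometries. Three questions are open: how high is the barrier at the geometry's own level, what do the two single points give, and how far does each stand from the geometry's own level?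

Take the geometry's own level. The level is B3LYP-D3(BJ)/def2-SVP in the gas phase and the energies are given in electronic energy, unless something else is named; a barrier is counted from the separated molecules. The two molecules have to pass an 18.1 kcal/mol barrier in electronic energy above the separated molecules at B3LYP-D3(BJ)/def2-SVP in the gas phase.

What comes out with the same density functional and another basis set? This single point gives a 22.6 kcal/mol barrier in electronic energy above the separated molecules at B3LYP-D3(BJ)/def2-TZVP//B3LYP-D3(BJ)/def2-SVP in the gas phase.

And with another density functional and another basis set as well? Here the calculation arrives at a 17.6 kcal/mol barrier in electronic energy above the separated molecules at M06-2X/6-31G(d)//B3LYP-D3(BJ)/def2-SVP in the gas phase.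

What separates the two sides of the step in energy? The optimised minima yield a reaction energy in electronic energy between the separate, relaxed molecules of the two sides at B3LYP-D3(BJ)/def2-SVP in the gas phase that comes to -40.7 kcal/mol. Next in the row stands a reaction energy in electronic energy between the separate, relaxed molecules of the two sides at B3LYP-D3(BJ)/def2-TZVP//B3LYP-D3(BJ)/def2-SVP in the gas phase that comes to -31.9 kcal/mol, and after it a reaction energy in electronic energy between the separate, relaxed molecules of the two sides at M06-2X/6-31G(d)//B3LYP-D3(BJ)/def2-SVP in the gas phase that comes to -45.8 kcal/mol.

That leaves the distance of each single point from the geometry's own level, taken in the same order. For the pair of levels that share a density functional, in electronic energy in the gas phase, the change from B3LYP-D3(BJ)/def2-SVP to B3LYP-D3(BJ)/def2-TZVP//B3LYP-D3(BJ)/def2-SVP raises the barrier, counted from the separated molecules, by 4.6 kcal/mol. For the remaining single point, in electronic energy in the gas phase, the change from B3LYP-D3(BJ)/def2-SVP to M06-2X/6-31G(d)//B3LYP-D3(BJ)/def2-SVP moves the barrier, counted from the separated molecules, by 0.4 kcal/mol, which counts as about the same. Outside that comparison, ωB97M-V/def2-TZVP, which benchmarks usually find more accurate, gives this step a reaction energy of -40.2 kcal/mol on the same geometries.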